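In the reactant of `COC(OC)[CH2:8][C:5][N:9](C)C>>COC(OC)/[CH:8]=[CH:5]\[N:9](C)C`, C5 has two neighbours only, the nitrogen N9 of a dimethylamino group and the methylene carbon C8, and C8 is in turn bonded to a carbon bearing two methoxy groups and a hydrogen. The step drawn here, read from left to right, is a 1,2-shift of hydrogen in a singlet carbene. The molecule on the left is that carbene, with its divalent carbon at C5, which bears no hydrogen. C8 holds two hydrogens, of which H8 is the one that moves. The molecule on the right is an enamine: a three-carbon chain with the two methoxy groups at one end and the dimethylamino group at the other. One bond is new on the product side, H8-C5, and one is gone, H8-C8: H8 passes from C8 to the neighbouring C5. C8-C5, a single bond on the left, rises to a double bond on the right. C8 and C5 each carry one hydrogen in the product, and the double bond is drawn with N9 and the methoxy-bearing carbon on the same side. Electronic energies in the gas phase are used throughout; a reaction energy is the difference between the reactant and the product, each at its lowest located minimum; one set of geometries, optimised at B3LYP-D3(BJ)/def2-SVP, serves both levels. At B3LYP-D3(BJ)/def2-SVP this step's reaction energy is -32.9 kcal/mol; at B3LYP-D3(BJ)/def2-TZVP it is -30.9 kcal/mol, a shift of +2.0 kcal/mol. For this class (117 counted steps), the median shift is +1.5 kcal/mol, with eight of ten between +0.7 kcal/mol and +2.2 kcal/mol; among those counted, this step lies inside that span. On a further step of the class, its reaction energy at B3LYP-D3(BJ)/def2-SVP plus 1.5 kcal/mol stands for the one at B3LYP-D3(BJ)/def2-TZVP, give or take 0.8 kcal/mol, as far as that span reaches from the median; the margin tells how well the one level can stand in for the other in this class, not how accurate either is. On this step: -32.9 kcal/mol plus 1.5 kcal/mol gives -31.4 kcal/mol; the value computed at B3LYP-D3(BJ)/def2-TZVP is -30.9 kcal/mol, a gap of 0.5 kcal/mol, inside the margin.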